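On the left of `O=[C:1]1[CH2:2][C:5](Oc2ccccc2)=[CH:3][CH2:7][O:6]1>>O=[C:1]=[O:6].c1ccc(O[C:5](=[CH2:2])[CH:3]=[CH2:7])cc1` you see a six-membered ring, and its groups come first. C1 carries the carbonyl oxygen and is bonded to the ring oxygen O6. C5 carries the phenoxy group and a double bond to C3. C2 is a methylene between C1 and C5, and C7 is a methylene between C3 and O6. What has to change? C2-C1 breaks and C7-O6 breaks. C2-C5 rises to a double bond, and so does C3-C7. O6-C1 rises to a double bond as well, and C5-C3 drops to a single bond. On the right you find `O=C=O` and the diene `C=CC(=C)Oc1ccccc1`, which still carries the phenoxy group.

As drawn, from left to right, this step is a retro-hetero-Diels-Alder loss of carbon dioxide from a 3,6-dihydro-2-pyranone to a diene.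

Two questions are open now. How high is the saddle point above the reactant? And how much does that figure depend on the kind of energy you quote?

Unless something else is named, an energy here is an electronic energy at ωB97M-V/def2-TZVP on geometries from B3LYP-D3(BJ)/def2-SVP in the gas phase, and a barrier is counted from the reactant at its lowest located minimum. Counted that way, the step has a barrier of 37.3 kcal/mol in electronic energy above the reactant at its lowest located minimum at ωB97M-V/def2-TZVP//B3LYP-D3(BJ)/def2-SVP in the gas phase.

Now go through the kinds of energy one at a time. What does zero-point energy do? You arrive at a barrier of 35.5 kcal/mol in electronic energy with zero-point energy above the reactant at its lowest located minimum at ωB97M-V/def2-TZVP//B3LYP-D3(BJ)/def2-SVP in the gas phase. Take enthalpy next, and the step shows a barrier of 35.3 kcal/mol in enthalpy above the reactant at its lowest located minimum at ωB97M-V/def2-TZVP//B3LYP-D3(BJ)/def2-SVP in the gas phase. What about free energy? The calculation assigns the step a barrier of 36.9 kcal/mol in free energy (harmonic, 1 atm) above the reactant at its lowest located minimum at ωB97M-V/def2-TZVP//B3LYP-D3(BJ)/def2-SVP in the gas phase. Treat the low modes differently and you have a barrier of 36.1 kcal/mol in free energy (low modes after Grimme, 1 atm) above the reactant at its lowest located minimum at ωB97M-V/def2-TZVP//B3LYP-D3(BJ)/def2-SVP in the gas phase.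

One choice remains, the standard state. A standard state for a dissolved substance is the reference concentration at which its free energy is quoted. Quote the harmonic free energy that way and you read a barrier of 36.9 kcal/mol in free energy (harmonic, 1 M) above the reactant at its lowest located minimum at ωB97M-V/def2-TZVP//B3LYP-D3(BJ)/def2-SVP in the gas phase. With the other treatment of the low modes, the step has a barrier of 36.1 kcal/mol in free energy (low modes after Grimme, 1 M) above the reactant at its lowest located minimum at ωB97M-V/def2-TZVP//B3LYP-D3(BJ)/def2-SVP in the gas phase.

Where does the step lead? The step has a reaction energy in electronic energy between the minima at the two ends of the path at B3LYP-D3(BJ)/def2-SVP in the gas phase that comes to -1.4 kcal/mol. The path shows a reaction energy in electronic energy between the minima at the two ends of the path at ωB97M-V/def2-TZVP//B3LYP-D3(BJ)/def2-SVP in the gas phase that comes to -0.9 kcal/mol.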